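`CC(C)C/[C:9](=[C:7](\C)[N-:8][N+:2]#[C:6]C)[CH3:3]`

Groups on the reacting atoms: C9 carries an isobutyl group and the methyl carbon C3, and H3 is one of the three hydrogens on C3. C7 carries a methyl group and N8. C6 carries a methyl group, with N2 as its one other partner. The step as drawn: `CC(C)C/[C:9](=[C:7](\C)[N-:8][N+:2]#[C:6]C)[CH3:3]>>CC(C)C[C:9](/[C:7](C)=[N:8]\[N:2]=[CH:6]\C)=[CH2:3]`. The step drawn here, read from left to right, is a [1,6] shift of hydrogen from a methyl group, cis to the dipole on the far carbon of the vinyl group, to the nitrile carbon of an N-vinyl nitrile imine, giving an azine. This shift is one of two rival steps of this nitrile imine, and this calculation does not show it to beat the other, ring closure to a 4H-pyrazole.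

Left side, the nitrile imine: a formal minus charge sits on N8 and a formal plus charge on N2. N2-C6 is drawn as a triple bond, and C9-C7 as a double bond with no hydrogen on either carbon. Right side, the azine: no formal charges, and the chain C3, C9, C7, N8, N2, C6 carries double bonds at C3-C9, C7-N8 and N2-C6. One bond is new, H3-C6, and one is gone, H3-C3: H3 passes from C3 to C6. C3-C9 rises to a double bond. C7-N8 rises to a double bond as well. C9-C7 drops to a single bond, and N2-C6 is drawn as a double bond in place of the triple one. C3 is now a methylene end with two hydrogens, and C6 bears the former H3, its methyl group and the double bond to N2.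

All energies are electronic energies in the gas phase; reaction energies are differences between the reactant and the product, each at its lowest located minimum; the two levels differ in how the energy is computed, not in the structures: the geometries are those of B3LYP-D3(BJ)/def2-SVP. This step's reaction energy reads -25.0 kcal/mol at M06-2X/def2-TZVP and -29.1 kcal/mol at ωB97M-V/def2-TZVP: the reaction energy shifts by -4.1 kcal/mol. In this class, with 99 steps counted, the shift has a median of -3.7 kcal/mol, eight of ten from -5.1 kcal/mol to -2.9 kcal/mol; not among those counted, this step lies inside that span. With a further step of this class in hand, the reaction energy at ωB97M-V/def2-TZVP is estimated as the one at M06-2X/def2-TZVP less 3.7 kcal/mol, allowing 1.4 kcal/mol, that span's farthest reach from its median; the margin is on the shift between the two levels alone, not on how accurate either level is. Applied to this step, the rule turns -25.0 kcal/mol into -28.7 kcal/mol (less 3.7 kcal/mol); the value computed at ωB97M-V/def2-TZVP is -29.1 kcal/mol, a gap of 0.4 kcal/mol, inside the margin; if the 3.7 kcal/mol is left out, the gap comes to 4.1 kcal/mol.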